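Bonds to make and break in `CC(=O)[N-:2]/[N+:3](C)=[N:8]/C.C1[CH:9]=[CH:5]1>>CC(=O)[N:2]1[N:3](C)[N:8](C)[C@@H:9]2C[C@H:5]12`: N8-C9 and N2-C5 form, none breaks outright, and N8-N3 and C9-C5 each drop to a single bond. As drawn, from left to right, this step is a 1,3-dipolar cycloaddition of an azimine to an alkene.

Start with the azimine, atom by atom. It is an open chain of three nitrogens, N2, N3 and N8, drawn with a formal negative charge on N2, a formal positive charge on N3, and a double bond between N3 and N8. Each of the three nitrogens carries one group. N2, at one end of the chain, bears the acetyl group, attached through its carbonyl carbon. N3, in the middle, bears a methyl group. N8, at the other end, bears a methyl group as well. So the two ends of the chain are different: an acetyl-bearing nitrogen at one end and a methyl-bearing nitrogen at the other.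

The alkene is cyclopropene, a three-membered ring. C9 and C5 are its two doubly bonded carbons, and both are joined to the same methylene carbon. Each of them carries one hydrogen and no other group, so the reacting carbons bear no substituent beyond the ring itself.

Now the product. N8 is bonded to C9, and N2 is bonded to C5. That closes a five-membered ring of N2, N3, N8, C9 and C5. The three-membered ring stays in place and shares C9-C5 with the new ring, giving a fused bicycle. The acetyl group is still on N2, and the methyl groups are still on N3 and N8. All three nitrogens now have three single bonds each, and the product is drawn with no formal charges. C9 and C5 are drawn as stereocentres, each still with its one hydrogen. The path here runs through the endo transition state.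

Energies are electronic, at B3LYP-D3(BJ)/def2-SVP in the gas phase, counted from the complex of the two partners; how far a bond has come means the share made of its change in Wiberg bond order between the path's two ends. This step's barrier is 5.8 kcal/mol and its reaction energy -52.1 kcal/mol. The saddle point in numbers: N8-C9 2.19 Å (bond order 0.31) and N2-C5 2.20 Å (bond order 0.28). On the mean the two forming bonds have come 28% of their way at the saddle point; the 45 steps of its class computed alike show a median of 39%, eight of ten between 35% and 41%: this step lies under the lower end of that span. Of these steps the half with a reaction energy of -26.9 kcal/mol or under has its saddle points at a median of 38%, the other half at 40%: in this class the bonds have come less far at the saddle points of the more downhill steps; this step is of the more downhill half. Beside two other classes computed alike, from the most downhill on, each with its median reaction energy and the median of how far the bonds have come at its saddle points: a loss of carbon dioxide from a dioxazolone to an isocyanate (the Lossen type), 65 steps: -46.0 kcal/mol, 45%; this step's class, 45 steps: -26.9 kcal/mol, 39%; a Nazarov cyclisation, 34 steps: -2.8 kcal/mol, 45%. In this step's class the bonds have come within 4 points of the class's median in eight of ten or more of the steps: so much to allow for on a next step of the class; less far the more downhill that next step is.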